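Notes to self on the addition of `O=C=CCl` to `CC1=CC1`, written out as `O=[C:9]=[CH:4]Cl.C[C:3]1=[CH:6]C1>>C[C@@:3]12C[C@@H:6]1[C:9](=O)[C@H:4]2Cl`.

Start from the drawing. In the chloro-substituted partner, C9 is the middle carbon: it carries the oxygen by a double bond and is doubly bonded to C4. C4 holds the chlorine and one hydrogen. In the other partner, C3 and C6 are the two doubly bonded carbons of a three-membered ring; C3 bears the methyl group, C6 only a hydrogen, and a methylene carbon closes the ring.

The product `C[C@@:3]12C[C@@H:6]1[C:9](=O)[C@H:4]2Cl` has a four-membered ring built from C3, C4, C9 and C6, fused to the three-membered ring along the bond they share. Two bonds form: C4-C3 is a new bond, and C9-C6 is a new bond. C4-C9 drops to a single bond, and C6-C3 drops to a single bond. The carbonyl oxygen stays on C9, the chlorine stays on C4, and the methyl-bearing carbon becomes a ring-fusion centre.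

How high is the saddle point above the two free molecules, and how does that number depend on the level that evaluates it? Convention for everything below: energies are given in electronic energy at B3LYP-D3(BJ)/def2-SVP in the gas phase, unless something else is named, and a barrier is counted from the separated molecules. All stationary points were optimised at that level, and the other levels are single points on those structures.

At the geometry's own level the step has a 5.7 kcal/mol barrier in electronic energy above the separated molecules at B3LYP-D3(BJ)/def2-SVP in the gas phase. The product side comes with a reaction energy in electronic energy between the separate, relaxed molecules of the two sides at B3LYP-D3(BJ)/def2-SVP in the gas phase that comes to -58.9 kcal/mol.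

Now the other levels, one name at a time. With the next one I get a 10.1 kcal/mol barrier in electronic energy above the separated molecules at M06-2X/def2-TZVP//B3LYP-D3(BJ)/def2-SVP in the gas phase. As for the difference, set against B3LYP-D3(BJ)/def2-SVP, M06-2X/def2-TZVP//B3LYP-D3(BJ)/def2-SVP raises the barrier, counted from the separated molecules, by 4.4 kcal/mol, both in electronic energy in the gas phase.

Next in line, the step shows a 3.8 kcal/mol barrier in electronic energy above the separated molecules at PBE0-D3(BJ)/def2-TZVP//B3LYP-D3(BJ)/def2-SVP in the gas phase. Here set against B3LYP-D3(BJ)/def2-SVP, PBE0-D3(BJ)/def2-TZVP//B3LYP-D3(BJ)/def2-SVP lowers the barrier, counted from the separated molecules, by 1.8 kcal/mol, both in electronic energy in the gas phase.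

The remaining level yields a 9.1 kcal/mol barrier in electronic energy above the separated molecules at ωB97X-D/6-311+G(d,p)//B3LYP-D3(BJ)/def2-SVP in the gas phase. For the record in my notes, set against B3LYP-D3(BJ)/def2-SVP, ωB97X-D/6-311+G(d,p)//B3LYP-D3(BJ)/def2-SVP raises the barrier, counted from the separated molecules, by 3.4 kcal/mol, both in electronic energy in the gas phase.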